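How high is the barrier for this step, and how far do the breaking bonds stretch at the transition state: `[O:4]=[C:3]([O:9][C@H:5]([CH2:2]Sc1c(cccc1)O)COc1ccc(cc1)Cc1ccccc1)C>>[OH:4][C:3](=[O:9])C.c1cc(ccc1)Cc1ccc(OC/[CH:5]=[CH:2]/Sc2ccccc2O)cc1`?

On seeing the structures the forecaster pictured one concerted loss through a cyclic transition state. The reaction is a loss of acetic acid from an acetate.

Let us first read the drawing together. In the reactant, C5 bears O9 of the acetate, and C2 bears H2 and the sulfur that links it to a phenol ring. In the products O4-H2 forms, while O9-C5 and C2-H2 break. C3-O4 becomes single, C3-O9 becomes a double bond, and C5-C2 turns into a double bond.

Now the reasoning from those structures. The forecaster expected the step to be asynchronous. It reasoned that the carbon-oxygen bond would stretch well ahead of the proton transfer, giving an ion-pair-like transition state with positive charge building on C5. The forecaster argued that a secondary carbon would support some of that cationic character. It judged that the aryloxymethyl substituent would work slightly against this, because its electronegative oxygen should withdraw electron density. The forecaster thought that the arylthio group on C2 would make H2 more acidic, since sulfur should stabilise negative charge developing on the adjacent carbon. That should ease the proton transfer and make it somewhat more advanced than in a simple alkyl acetate. The forecaster concluded that cleavage of the carbon-oxygen bond would stay in front. It expected the stretch of O9-C5 in the transition structure to exceed that of C2-H2, with the proton closer to carbon than fully transferred.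

For the barrier the forecaster reasoned from simple secondary acetates. It judged that the sulfur would lower that figure slightly, and that the inductive oxygen would raise it slightly. Any stabilising contact in the reactant, such as the phenol hydroxyl group touching the ester, would also have to be given up.

Now let us turn to the calculation. OrbMol v2 (a neural network potential) supplied both energies and geometries. The potential mimics ωB97M-V in def2-TZVPD. The electronic energies were corrected by a small network trained on similar steps at the potential's target DFT level. The zero is the minimum on the reactant side, in gas-phase electronic energy.

For this step the calculation arrives at a barrier that comes to 47.5 kcal/mol. The blind forecast of 46.0 kcal/mol for the barrier came out 1.5 kcal/mol too low. The step as drawn carries a 12.7 kcal/mol reaction energy from one end of the path to the other, where the products lie together as one complex. The path was traced from a single starting conformer.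

Next come the bonds, and one note on how we describe them. The bond orders are Wiberg values, computed with GFN2-xTB.

Take the bond at C5 first. The reactant has an O9-C5 distance of 1.44 Å at the path's reactant end, and the transition state shows O9-C5 at 1.91 Å in the transition structure. The guess of 2.15 Å for O9-C5 came out 0.24 Å too long.

The saddle point also has a bond order of 0.37 for O9-C5 and a bond order of 0.44 for O4-H2. Around C3 stand a bond order of 1.41 for C3-O4 and a bond order of 1.47 for C3-O9. Between C5 and C2 the calculation finds a bond order of 1.38 for C5-C2. For the hydrogen on its new oxygen, the saddle point has O4-H2 measuring 1.23 Å at the saddle, and the product acetic acid has O4-H2 measuring 0.97 Å at the path's end.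

That leaves the bond H2 breaks away from, with a bond order of 0.38 for C2-H2 at the saddle point. The reactant has C2-H2 of length 1.09 Å in the path's first minimum, and the saddle point shows a C2-H2 distance of 1.39 Å in the transition structure. The forecast of 1.30 Å for C2-H2 lay 0.09 Å too short. Electronic energies hold no zero-point energy, and a hydrogen moves in this step.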